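`C[c:1]1o[c:4](N)[c:6](C)[cH:8]1`

One bond has to be made: C4-C1 forms, across the ring. Nothing on my list breaks outright. I start from `C[c:1]1o[c:4](N)[c:6](C)[cH:8]1`, a five-membered ring with one oxygen. C1 carries a methyl group. C4 carries the amino group. Both carbons sit next to the ring oxygen. C6 has the other methyl group and C8 has a hydrogen.

Now I join C4 to C1. The oxygen already bridges these two carbons, so a three-membered ring closes. On the other side C4, C6, C8 and C1 make up a four-membered ring. The two rings share the new bond. I commit to that and write the product as `C[C:1]12O[C:4]1(N)[C:6](C)=[CH:8]2`.

What happens to the remaining ring bonds? C4-C6 drops to a single bond. C1-C8 drops to a single bond. C6-C8 rises to a double bond. That leaves one double bond in the product, inside the four-membered ring. The bookkeeping closes. I move on.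

The saddle point and the minima on both sides were optimised at B3LYP-D3(BJ)/def2-SVP. Every other level is a single point on those structures. Before any energy I fix my convention: barriers are counted from the minimum at the reactant end of the path; unless something else is named they are given in electronic energy, in the gas phase, at B3LYP-D3(BJ)/def2-SVP.

How high is the climb from the furan ring to the saddle point? For the geometry's own level I write down a barrier of 90.6 kcal/mol in electronic energy above the minimum at the reactant end of the path at B3LYP-D3(BJ)/def2-SVP in the gas phase. And where does the bicyclic product lie? The same level yields a reaction energy in electronic energy between the minima at the two ends of the path at B3LYP-D3(BJ)/def2-SVP in the gas phase that comes to 67.6 kcal/mol.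

Next question. What does the same functional say when its dispersion term is left off? I get a barrier of 90.7 kcal/mol in electronic energy above the minimum at the reactant end of the path at B3LYP/def2-SVP//B3LYP-D3(BJ)/def2-SVP in the gas phase. For the shift, set against B3LYP-D3(BJ)/def2-SVP, B3LYP/def2-SVP//B3LYP-D3(BJ)/def2-SVP moves the barrier, counted from the minimum at the reactant end of the path, by 0.1 kcal/mol, which counts as about the same, both in electronic energy in the gas phase. For the two ends of the path this level returns a reaction energy in electronic energy between the minima at the two ends of the path at B3LYP/def2-SVP//B3LYP-D3(BJ)/def2-SVP in the gas phase that comes to 67.4 kcal/mol.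

One level remains, with another functional and another basis set. What does it make of the barrier? The single points come out as a barrier of 89.6 kcal/mol in electronic energy above the minimum at the reactant end of the path at ωB97M-V/def2-TZVP//B3LYP-D3(BJ)/def2-SVP in the gas phase. And the product end? Here the calculation finds a reaction energy in electronic energy between the minima at the two ends of the path at ωB97M-V/def2-TZVP//B3LYP-D3(BJ)/def2-SVP in the gas phase that comes to 61.7 kcal/mol.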